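The question is how high the barrier is for the step `[C@@H]1(NC[C:3]#[CH:7])c2c(CC1)c(ccc2)OCCc1cccc(NC(=O)c2ccc(cc2)Cl)c1.[N:8](=[N+:1]=[N-:6])C1CCCCC1>>c1cc(c2CC[C@H](NC[c:3]3[n:6][n:1][n:8]([cH:7]3)C3CCCCC3)c2c1)OCCc1cc(NC(=O)c2ccc(Cl)cc2)ccc1` and how long C7-N8 and C3-N6 are at the saddle point.

The forecaster reasoned that the alkyne was unactivated. It thought that the neighbouring amine would exert only a mild inductive pull. As drawn, the step is a cycloaddition of an azide to a terminal alkyne that gives the 1,4-triazole. In the reactants C7 is the terminal alkyne carbon and bears hydrogen, C3 is the internal alkyne carbon and bears the methylene group, N8 bears the cyclohexyl ring, and N6 is the terminal azide nitrogen. In the product C7-N8 and C3-N6 are new bonds, and a ring of C3, C7, N8, N1 and N6 closes.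

The forecaster was given the structures, the changing bonds, the method and the questions, but no number. The forecaster expected neither frontier orbital pairing to be especially favourable. It reasoned that the main cost would lie in bending the azide and the alkyne away from linearity. It expected that cost to be only partly repaid at the transition state. The forecaster assumed that the large aromatic substrate could keep the azide close through dispersion contacts. It judged that this contact should alter the barrier only slightly. The forecaster inferred its barrier from these costs.

The forecaster reasoned that strong exothermicity should give an early transition state. It expected both forming bonds to be long and close to each other in length. It thought that C7 could approach N8 more closely because C7 was the terminal carbon. It expected C3-N6 to be slightly the longer of the two because C3 carried the substituent.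

The source of both geometries and energies is a neural network potential, OrbMol v2. The potential aims to copy ωB97M-V/def2-TZVPD. A small network trained on similar steps at the potential's target DFT level corrected both geometries and energies. Barriers are counted from the complex of both partners, as gas-phase electronic energy. The calculation arrives at a barrier that comes to 24.4 kcal/mol. The blind guess of 23.0 kcal/mol for the barrier was 1.4 kcal/mol too low. Beside this barrier stands an energy change of -73.8 kcal/mol between the path's two minima. One arrangement and conformer of the partners was followed, and a lower one is not ruled out.

The charges and the Wiberg bond orders are from GFN2-xTB. The alkyne bond comes out with a C7-C3 bond order of 2.58 at the saddle point. The azide shows an N8-N1 bond order of 1.46 and an N1-N6 bond order of 2.09. The two new bonds carry a C7-N8 bond order of 0.26 and a C3-N6 bond order of 0.27.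

The product has C7-N8 of length 1.35 Å at the path's end and C3-N6 measuring 1.36 Å at the product end. The length in question comes next, with a C7-N8 separation of 2.14 Å in the transition state. The forecast of 2.14 Å for C7-N8 was right to the printed digit. The second forming bond has a C3-N6 length of 2.14 Å in the transition structure. The guess of 2.22 Å for C3-N6 came out 0.08 Å too long.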